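The reactant side holds two molecules: a butadiene that carries a methylthio group at one terminal carbon, and an aldehyde whose carbonyl carbon is joined to a methoxymethyl group. The labelled reaction is `CS/[CH:5]=[CH:2]/[CH:4]=[CH2:6].COC[CH:3]=[O:7]>>COC[C@H:3]1[C@@H:5](SC)[CH:2]=[CH:4][CH2:6][O:7]1`. The bonds C5-C3 and C6-O7 form, and a six-membered ring with one oxygen atom closes. In the calculation, where the path begins, the two partners lie side by side in one complex.

Atom by atom, the IAO charge, at B3LYP-D3(BJ)/def2-SVP, in e at the reactant end of the path, then at the transition state, then at the product end: C5 -0.25, -0.25, -0.19; C2 -0.17, -0.11, -0.15; C4 -0.13, -0.18, -0.16; C6 -0.30, -0.12, -0.04; C3 0.26, 0.14, 0.07; O7 -0.39, -0.44, -0.40. C3 is the carbonyl carbon of the aldehyde, placed between O7 and the methylene of the methoxymethyl group, and on the way to the transition state C3 has become more negative by 0.12 e: the largest such shift among the labelled atoms. C6 is the unsubstituted methylene end of the diene, the terminus opposite to the carbon with the methylthio group; among the labelled atoms C6 has become more positive by 0.18 e on the way to the transition state, more than any other. By the transition state the larger part of the shift in charge on the labelled atoms has taken place.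

Again reactant end, transition state, product end of the path: the Wiberg orders (IAO basis, at B3LYP-D3(BJ)/def2-SVP) of the bonds that change: C5-C3 0.00, 0.44, 0.97; C6-O7 0.00, 0.40, 0.97; C2-C4 1.11, 1.46, 1.91; C5-C2 1.78, 1.36, 1.02; C4-C6 1.89, 1.43, 1.02; C3-O7 1.90, 1.41, 0.94. A synchronicity of 1 would mean that the bonds that form or break (C5-C3 and C6-O7) have all gone through the same share of their change in bond order at the transition state; it is 0.94, and the bonds that only change their order are not counted in it. At the transition state the reacting atoms form a ring of six atoms, in the endo arrangement. At C3 the carbonyl bond and the new bond to the sulfur-bearing diene carbon end, and at C6 the terminal double bond of the diene and the new bond to the carbonyl oxygen. The Wiberg orders of an atom's own changing bonds, summed at the reactant end of the path, then at the transition state, then at the product end: C3 (C5-C3 and C3-O7): 1.90, 1.85, 1.91, with less than 0.10 between the three; C6 (C6-O7 and C4-C6): 1.89, 1.83, 1.99, with a value at the transition state that is neither its lowest nor its highest by as much as 0.10. For the closure of the ring from diene and aldehyde the computed result is a barrier of 25.0 kcal/mol in electronic energy above the separated molecules at ωB97M-V/def2-TZVP//B3LYP-D3(BJ)/def2-SVP in the gas phase.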